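Notes for later, the step as drawn: `CN(C)C(=O)c1cccc(-[n:3]2[n:6][n:2][c:5](C)[n:8]2)c1>>CN(C)C(=O)c1cccc([N-:3][N+:8]#[C:5]C)c1.[N:2]#[N:6]`. Straight off the drawing, an aryl ring sits on N3 and a methyl group on C5, while N2, N6 and N8 carry no substituent at all. As drawn, from left to right, this step is a loss of dinitrogen from a 2-substituted tetrazole to a nitrile imine. The left side is one molecule: a tetrazole, a five-membered ring of four nitrogens and one carbon, attached through a ring nitrogen to a benzene ring. That benzene ring also bears a dimethylamide group, meta to the tetrazole. The right side is two molecules, the nitrile imine `C[C:5]#[N+:8][N-:3]c1cccc(C(=O)N(C)C)c1` and dinitrogen `[N:2]#[N:6]`. Two bonds break, C5-N2 and N3-N6, and both belong to the tetrazole ring. No bond forms between two atoms that were unbonded on the reactant side. N2 and N6 leave as a pair, and the drawing gives them a triple bond, N6-N2, in the dinitrogen. In the nitrile imine, C5-N8 is drawn as a triple bond, and the five-membered ring is gone: N3, N8 and C5 now make up an open chain. Formal charges appear on that chain, a positive one on N8 and a negative one on N3, where the tetrazole is drawn with none. The two reaction energies told here are taken between the separate, relaxed molecules of the two sides, as the product side's energy less the reactant side's; in this class one molecule becomes two; the level is B3LYP-D3(BJ)/def2-SVP in the gas phase, for geometries and harmonic frequencies too; free energies are for ideal gases at 298.15 K, each species at 1 atm. A correction of -15.8 kcal/mol leads from this step's reaction energy of 21.4 kcal/mol in electronic energy to 5.6 kcal/mol in free energy. One molecule ends as two, so vibration has turned into free motion: the entropy term alone comes to -12.6 kcal/mol; beside the entropy term stands -3.2 kcal/mol of zero-point energy and thermal enthalpy. For the 8,144 computed steps of whatever class in which one molecule becomes two, the largest with 24 non-hydrogen atoms, the middle one of the corrections is -15.1 kcal/mol; four in five stay between -17.1 kcal/mol and -13.3 kcal/mol; without a class to go by, the estimate is the electronic reaction energy less 15.1 kcal/mol, give or take 2.0 kcal/mol. The margin is too narrow for some kinds of splitting, though, which take off about 18 kcal/mol. Counting this class alone, 274 steps give a median correction of -16.5 kcal/mol, four in five between -17.2 kcal/mol and -15.7 kcal/mol; this step lies inside that range. The finer rule puts the reaction energy in free energy of a further step of the class at its electronic reaction energy less 16.5 kcal/mol, margin 0.8 kcal/mol, that range's farthest reach from its median; both margins are on the correction between the two kinds of energy, neither on the level's own error. On this step the coarser rule gives 6.3 kcal/mol against 5.6 kcal/mol computed: 0.7 kcal/mol apart, inside the coarser rule's margin of 2.0 kcal/mol. By the class's rule the estimate is 21.4 kcal/mol less 16.5 kcal/mol, or 4.9 kcal/mol: a gap of 0.7 kcal/mol to the computed 5.6 kcal/mol, inside that rule's margin of 0.8 kcal/mol; the two estimates are equally close.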